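On seeing `CN([C:8]#[N:9])C[CH2:2][CH2:6][NH2:7]`, the forecaster thought of a fragmentation that would run through a cyclic array of the reacting atoms. The drawn structures fix what has to happen. H7 leaves the terminal amine nitrogen N7 and arrives on the cyano nitrogen N9. C6-C2 breaks, and C2-C8 forms. The products are the cyclic amidine `[H]/N=C1\CCN1C`, whose ring as drawn has four members, and the imine `C=N`. The whole change is `CN(C[CH2:2][CH2:6][NH2:7])[C:8]#[N:9]>>CN1C[CH2:2]/[C:8]1=[N:9]\[H].[NH:7]=[CH2:6]`.

The forecaster reasoned that the barrier would be raised by the cost of cleaving a carbon-carbon bond between two saturated methylene groups. It reasoned that the developing carbon-nitrogen double bond of the imine would repay only part of that cost. The forecaster argued that closing a small ring with an exocyclic double bond should add to the price, and that the cyano group would have to bend at C8 to accept the new carbon substituent. In the forecaster's view the amino nitrogen next to C8 would offset this only in part. The forecaster judged that the step should cost energy overall, and it inferred that the transition state would therefore be late. From this it expected the carbon-carbon bond to be stretched a long way from its normal length, and it expected the hydrogen to be past the midpoint of its transfer.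

The geometry comes before the energy. In the optimised saddle point the reacting atoms form a ring of six atoms, and the path has a single stage. The carbon-carbon bond to be cleaved starts from a C6-C2 distance of 1.54 Å at the reactant end of the path, and the calculation finds a C6-C2 distance of 2.46 Å at the transition state. The forecast of 2.15 Å for C6-C2 is 0.31 Å shorter than the calculated value. The bond from nitrogen to the migrating hydrogen begins with an N7-H7 distance of 1.02 Å at the reactant end of the path; the saddle point has an N7-H7 distance of 1.20 Å at the transition state. On this length, the forecast of 1.32 Å for N7-H7 is 0.12 Å longer than the calculated value and counts as a hit. The two new contacts of the ring appear there as a C2-C8 distance of 2.12 Å and an N9-H7 distance of 1.33 Å. The hydrogen is thus still nearer N7 than N9, so the guess that it would be past the midpoint of its transfer does not hold.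

How high does this structure lie? A convention is needed at this point: barriers are counted from the minimum at the reactant end of the path; unless something else is named they are given in electronic energy, in the gas phase, at ωB97M-V/def2-TZVP//B3LYP-D3(BJ)/def2-SVP. The climb from the open chain to the saddle point comes out as a barrier of 79.5 kcal/mol in electronic energy above the minimum at the reactant end of the path at ωB97M-V/def2-TZVP//B3LYP-D3(BJ)/def2-SVP in the gas phase. As to the height, the blind forecast of 68.0 kcal/mol for the barrier in electronic energy above the minimum at the reactant end of the path at ωB97M-V/def2-TZVP//B3LYP-D3(BJ)/def2-SVP in the gas phase lies 11.5 kcal/mol under the calculated value.

There remains the question of where on the path the saddle point stands, and this is read from bond orders; bond orders are Wiberg bond orders in the IAO basis and charges are IAO charges, at B3LYP-D3(BJ)/def2-SVP. For the bond being cleaved, C6-C2 stands at 71% of its change in bond order at the transition state, while N7-H7 stands at 47% of its change in bond order. For the forming pair, C2-C8 stands at 43% of its change in bond order and N9-H7 stands at 43% of its change in bond order. Over the set, the four forming and breaking bonds have made 51% of their change in bond order on average. The blind forecast that the transition state would be late does not hold: the transition state is central.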